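Study notes on one step: `c1c(cc(c(OC)c1)OC)/[CH:6]=[CH:2]/C(=O)/C(=N/Nc1ccc(cc1)S(=O)(N)=O)N1CCOCC1.C1[CH:9]=[CH:7][CH:3]=[CH:4]1>>O(C)c1ccc(cc1OC)[C@H:6]1[C@H:4]2C[C@H:9]([CH:7]=[CH:3]2)[C@@H:2]1C(=O)/C(=N/Nc1ccc(cc1)S(=O)(N)=O)N1CCOCC1`.

The forecaster reasoned that the ketone on C2 should activate the alkene toward the cyclopentadiene. The forecaster saw the structures, the changing bonds, the method and what was asked, but no number.

The reaction is a Diels-Alder reaction.

Reading the drawing: in the substrate the double bond is C6-C2. C6 carries the dimethoxyphenyl ring and C2 carries the carbonyl group. Beyond the ketone sits a carbon bearing a morpholine ring and a hydrazone group. In the cyclopentadiene the double bonds are C4-C3 and C7-C9, with C3-C7 single between them, and a methylene carbon joins C4 and C9. C6-C4 and C2-C9 form as new bonds. C6-C2, C4-C3 and C7-C9 each drop to a single bond, and C3-C7 rises to a double bond.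

The forecaster thought the morpholine-bearing carbon might add some further electron withdrawal. It reasoned that the dimethoxyphenyl group would donate into the enone and make the beta carbon less electrophilic. The forecaster argued that the styrene-like conjugation would be partly lost on reaction. The forecaster assumed that attraction between the partners would give the barrier no net help. It pictured a simple enone as the reference and expected the aryl group to raise the barrier above that.

For the transition state, the forecaster reasoned that the carbonyl group would polarize the alkene and make C6 the electrophilic end. It expected the diene to attack there first, with C6-C4 shorter than C2-C9. The forecaster judged that the difference should be moderate, since the aryl group would reduce the polarization.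

Now the calculation. The origin of energies and structures is OrbMol v2, which is a neural network potential. The potential stands in for ωB97M-V/def2-TZVPD. A small network taught on like steps at the potential's target DFT level corrected both geometries and energies. Convention for everything below: barriers count from the complex of both partners, as gas-phase electronic energy.

How high is the step? The computation returns an activation barrier of 19.4 kcal/mol. The blind guess of 21.0 kcal/mol for the barrier lies 1.6 kcal/mol over the calculated value. For the whole step the optimised structures give a reaction energy of -17.4 kcal/mol from one end of the path to the other. One arrangement and conformer of the partners was followed, and a lower one is not ruled out.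

GFN2-xTB provided both the charges and the Wiberg bond orders. How far have the bonds changed at the saddle point? The forming bonds appear as C6-C4 with a bond order of 0.40 in the transition structure and C2-C9 with a bond order of 0.25. The alkene of the substrate shows C6-C2 with a bond order of 1.38. On the cyclopentadiene side sit C4-C3 with a bond order of 1.41, C3-C7 with a bond order of 1.41 and C7-C9 with a bond order of 1.48. Between the partners, the substrate has taken up electron density at the saddle point, and the cyclopentadiene has given up electron density at the transition state.

In the product the new bonds stand at a C6-C4 distance of 1.57 Å at the path's end and a C2-C9 distance of 1.58 Å at the product end of the path.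

The final question is the pair of distances at the transition state. The computed structure has C6-C4 at 2.07 Å at the transition state. The guess of 2.15 Å for C6-C4 is 0.08 Å longer than the calculated value. The other new bond shows C2-C9 measuring 2.33 Å in the transition state. The forecast of 2.35 Å for C2-C9 is 0.02 Å longer than the calculated value. The carbonyl group on the alkene lies under the diene (endo), and the other approach is not told here.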